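`C=C/[CH:1]=[CH:4]\[CH:7]=[CH:3]/[CH2:5]C1CCC1>>C=C[CH2:1]/[CH:4]=[CH:7]\[CH:3]=[CH:5]\C1CCC1`

`C=C/[CH:1]=[CH:4]\[CH:7]=[CH:3]/[CH2:5]c1ccc([N+](=O)[O-])cc1>>C=C[CH2:1]/[CH:4]=[CH:7]\[CH:3]=[CH:5]\c1ccc([N+](=O)[O-])cc1`

Read from left to right, both reactions drawn here are of one class: each is a [1,5]-sigmatropic hydrogen shift.

The single change between the two structures lies on C5, the carbon that gives up H5: the cyclobutyl member carries a cyclobutyl group there, and the 4-nitrophenyl member carries a 4-nitrophenyl group. The varied group thus stands directly on a reacting atom. The cyclobutyl group is a saturated ring of four carbon atoms. The 4-nitrophenyl group is a benzene ring with a nitro group on the carbon opposite its point of attachment. Each group is attached through one of its ring carbons, and its own bonds are drawn alike on both sides of the arrow.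

The rest of each reactant is drawn identically: an open chain of seven carbon atoms with three conjugated double bonds. A terminal vinyl group stands on C1, C4-C1 and C3-C7 are double bonds, and C3 is joined to C5, a saturated carbon that holds H5 and a second hydrogen. In both reactions H5-C5 breaks and H5-C1 forms. In the same step, C5-C3 and C7-C4 each rise to a double bond, while C3-C7 and C4-C1 each drop to a single bond. In each product, C1 is a methylene carbon between the vinyl group and a conjugated diene, and that diene ends at C5 with the varied group.

The zero of both barriers is the reactant at its lowest located minimum; each structure is the one optimised in the gas phase, with the solvent model added by a single-point calculation; no lower barrier is named where the two lie within 1.0 kcal/mol; the numbers compared are electronic energies at B3LYP-D3(BJ)/def2-SVP.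

In the gas phase one finds a barrier of 39.7 kcal/mol for the cyclobutyl member and of 35.7 kcal/mol for the 4-nitrophenyl member: the two lie 4.0 kcal/mol apart, and the 4-nitrophenyl member has the lower barrier.

For the cyclobutyl member the barrier in a conductor-like polarizable continuum model of acetonitrile is 40.6 kcal/mol, for the 4-nitrophenyl member it is 36.5 kcal/mol: the two lie 4.1 kcal/mol apart, and the 4-nitrophenyl member has the lower barrier.

The barriers move by +0.9 kcal/mol for the cyclobutyl member and by +0.8 kcal/mol for the 4-nitrophenyl member between the gas phase and the conductor-like model of acetonitrile; taken as the 4-nitrophenyl member's barrier less the cyclobutyl member's, the gap is -4.0 kcal/mol in the gas phase and -4.1 kcal/mol in the conductor-like model of acetonitrile, a move of 0.1 kcal/mol.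

For the 243 pairs counted in this class, which 139 reactions make up, 0.6 kcal/mol is the median size of a barrier's move and 0.1 kcal/mol that of a gap's; eight of ten gaps move by 0.4 kcal/mol or less; the order that is called in the gas phase, in 113 pairs, stands in the conductor-like model of acetonitrile in 105, is turned round in none and is too close to call in 8; the class's count takes in this pair too.

Where a further pair of the class comes in, carry the gap over from the gas phase to the conductor-like model of acetonitrile unchanged and allow 0.4 kcal/mol, which covers eight cases of ten; a single barrier is another matter: its median move, 0.6 kcal/mol, is at least twice the gap's, 0.1 kcal/mol; the 0.4 kcal/mol comes from the spread of the gaps' moves and says nothing of the error of the continuum model.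

The gap of this pair moves by 0.1 kcal/mol, which lies within the 0.4 kcal/mol that covers eight cases of ten; the order of the two holds, with the 4-nitrophenyl member the lower in the gas phase as in the conductor-like model of acetonitrile.

How often such an estimate holds was counted on some computed cases of the class; for further cases it may hold less often.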